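Two groups sit on the reacting heteroatoms of `C[C:9](=O)[O:1]/[CH:2]=[CH:4]\[CH:5]=[N:7]\Cc1ccccc1>>C[C:9](=O)[N:7](Cc1ccccc1)/[CH:5]=[CH:4]\[CH:2]=[O:1]`: an acetyl group on O1 and a benzyl group on N7. As drawn, from left to right, this step is a 1,5-shift of an acyl group from oxygen to nitrogen. The reactant is an enol acetate and an imine in one chain. O1 is bonded to the carbonyl carbon C9 of the acetyl group and to the alkene carbon C2. C2 is double-bonded to C4, C4 is singly bonded to C5, and C5 is double-bonded to N7. On that alkene, as drawn, O1 and C5 stand cis. On the imine, the benzyl group and C4 stand trans. Each of C2, C4 and C5 bears one hydrogen. C9 bears a methyl group and a carbonyl oxygen. Between the two structures, N7-C9 forms and O1-C9 breaks. C5-C4 rises to a double bond, and C4-C2 drops to a single bond. C2-O1 rises to a double bond, and N7-C5 drops to a single bond. In the product, N7 is the nitrogen of an amide, bonded to C9, C5 and the benzyl methylene. C2 is an aldehyde carbon with O1 as its carbonyl oxygen. On the alkene of the product, as drawn, N7 and C2 stand cis. No structure was relaxed in a solvent model: each such model acts on the gas-phase geometries as they are; the level is B3LYP-D3(BJ)/def2-SVP throughout, and the kind of energy is electronic; as its zero a barrier has the reactant at its lowest located minimum. From the gas phase to a conductor-like polarizable continuum model of acetonitrile this step's barrier goes from 11.0 kcal/mol to 9.3 kcal/mol, a shift of -1.7 kcal/mol with the change of medium. Taking the 155 counted steps of the class together, a median shift of -1.8 kcal/mol is found, and a span of -2.9 kcal/mol to -0.5 kcal/mol for eight of ten; this step is one of the counted; it lies within that span. With a further step of the class in view, to get the barrier in the conductor-like model of acetonitrile, take 1.8 kcal/mol off the one in the gas phase; the margin that goes with the estimate is 1.3 kcal/mol (so far does the span reach from its median); what the margin covers is the shift's spread among the counted steps, not a model's error; the margin of this class is larger than half of its median shift (1.3 kcal/mol against 1.8 kcal/mol): in eight of ten counted steps the barrier shifts the same way, by -2.9 kcal/mol at one end and -0.5 kcal/mol at the other. This step's barrier by the rule is 11.0 kcal/mol less 1.8 kcal/mol, which is 9.2 kcal/mol; in the conductor-like model of acetonitrile the calculation finds 9.3 kcal/mol; the gap, 0.1 kcal/mol, lies inside the margin; without the 1.8 kcal/mol of the rule the gap is 1.7 kcal/mol.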